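What is the barrier of the step `CCOC(=O)C[S:5]C.C1CC1[CH2:6][Cl:4]>>CCOC(=O)C[S@@+:5](C)[CH2:6]C1CC1.[Cl-:4]`, and which numbers can be quoted for it?

S5-C6 has to form and C6-Cl4 has to break. S5 is the sulfur of the neutral sulfide, bonded to a methyl group and to a methylene carbon that carries the ester group. C6 is the methylene carbon of the alkyl halide, bonded to Cl4 and to a ring carbon. The alkyl halide holds a three-membered carbon ring. On the right of the arrow the sulfur bears three carbon substituents and a formal positive charge, and Cl4 stands alone with a formal negative charge. The step drawn here, read from left to right, is a bimolecular alkylation of a sulfide by an alkyl halide to a sulfonium salt.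

How high does the saddle point between these two ends lie? Does that height stay one number from one kind of energy to the next? And where does the step end?

To place the saddle point, a convention is needed: unless something else is named, an energy here is an electronic energy at ωB97M-V/def2-TZVP on geometries from B3LYP-D3(BJ)/ma-def2-SVP (with p functions on hydrogen) in a conductor-like polarizable continuum model of acetonitrile, and a barrier is counted from the separated molecules; the geometries were optimised in that medium too. For the bare electronic energy, the calculation finds a 21.6 kcal/mol barrier in electronic energy above the separated molecules at ωB97M-V/def2-TZVP//B3LYP-D3(BJ)/ma-def2-SVP (with p functions on hydrogen) in a conductor-like polarizable continuum model of acetonitrile. Zero-point energy is the first term to enter, and the computed saddle point then carries a 21.5 kcal/mol barrier in electronic energy with zero-point energy above the separated molecules at ωB97M-V/def2-TZVP//B3LYP-D3(BJ)/ma-def2-SVP (with p functions on hydrogen) in a conductor-like polarizable continuum model of acetonitrile. Enthalpy is the next kind, and here the step has a 21.9 kcal/mol barrier in enthalpy above the separated molecules at ωB97M-V/def2-TZVP//B3LYP-D3(BJ)/ma-def2-SVP (with p functions on hydrogen) in a conductor-like polarizable continuum model of acetonitrile. The harmonic treatment of free energy gives a 32.1 kcal/mol barrier in free energy (harmonic, 1 atm) above the separated molecules at ωB97M-V/def2-TZVP//B3LYP-D3(BJ)/ma-def2-SVP (with p functions on hydrogen) in a conductor-like polarizable continuum model of acetonitrile. The treatment of low modes is the next choice, and the one after Grimme yields a 33.9 kcal/mol barrier in free energy (low modes after Grimme, 1 atm) above the separated molecules at ωB97M-V/def2-TZVP//B3LYP-D3(BJ)/ma-def2-SVP (with p functions on hydrogen) in a conductor-like polarizable continuum model of acetonitrile.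

The last choice is the standard state. The standard state of a free energy is the reference concentration or pressure to which each dissolved species is referred. On the concentration standard, the harmonic free energy comes to a 30.2 kcal/mol barrier in free energy (harmonic, 1 M) above the separated molecules at ωB97M-V/def2-TZVP//B3LYP-D3(BJ)/ma-def2-SVP (with p functions on hydrogen) in a conductor-like polarizable continuum model of acetonitrile. With low modes after Grimme, the same standard gives a 32.0 kcal/mol barrier in free energy (low modes after Grimme, 1 M) above the separated molecules at ωB97M-V/def2-TZVP//B3LYP-D3(BJ)/ma-def2-SVP (with p functions on hydrogen) in a conductor-like polarizable continuum model of acetonitrile.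

Where the step leads is the remaining question. The step has a reaction energy of -6.4 kcal/mol in electronic energy between the minima at the two ends of the path at B3LYP-D3(BJ)/ma-def2-SVP (with p functions on hydrogen) in a conductor-like polarizable continuum model of acetonitrile. The path shows a reaction energy of -2.1 kcal/mol in electronic energy between the minima at the two ends of the path at ωB97M-V/def2-TZVP//B3LYP-D3(BJ)/ma-def2-SVP (with p functions on hydrogen) in a conductor-like polarizable continuum model of acetonitrile.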